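Look at the groups around the reacting atoms as drawn, and keep your eye on the two charged centres: `CO[C:7](=O)[CH-:3][N+:1](C)(C)[CH2:2][C:5](F)=[CH2:8]>>CO[C:7](=O)[C@H:3]([CH2:8][C:5](F)=[CH2:2])[N:1](C)C`. As drawn, from left to right, this step is a [2,3]-sigmatropic rearrangement of an allylic sulfonium or ammonium ylide.

What sits where on the left? N1 carries the formal positive charge and bears two methyl groups, and its two remaining neighbours are C3 and C2. C3 carries the formal negative charge and bears one hydrogen and the methyl ester group, whose carbonyl carbon is C7. C2 is a methylene group that joins N1 to C5. C5 bears a fluorine atom and is double-bonded to C8, a methylene end. You are looking at one molecule, neutral overall, with its two opposite charges on the neighbouring atoms N1 and C3. And where is the fluorine? It stands on the middle carbon of the three-carbon allyl unit, C5, between C2 and C8.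

Which bonds change? Trace the chain from C3 through N1, C2 and C5 to C8. C2-N1 breaks. C8-C3 forms, a new carbon-carbon bond between the two ends of that chain. C5-C2 rises to a double bond, and C8-C5 drops to a single bond.

What is new in the product? Both formal charges are gone, and N1 is now a neutral dimethylamino nitrogen. C3 bears four different groups: hydrogen, the ester, N1 and C8. C2 is now the methylene end of a double bond to C5, which still bears its fluorine.

Gas phase, electronic energies, barriers from the reactant at its lowest located minimum; the geometries come from B3LYP-D3(BJ)/def2-SVP.

This step's barrier reads 10.5 kcal/mol at B3LYP-D3(BJ)/def2-SVP and 10.3 kcal/mol at B3LYP-D3(BJ)/def2-TZVP, a move by -0.2 kcal/mol.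

The class's own record, 31 steps computed alike: a median move of +1.7 kcal/mol, eight of ten from -0.1 kcal/mol to +2.3 kcal/mol: this step lies under the lower end of that span.

A next step of this class computed alike: its barrier at B3LYP-D3(BJ)/def2-SVP plus the class's median, give or take 1.8 kcal/mol, is what to expect at B3LYP-D3(BJ)/def2-TZVP: it held in eight of ten or more of these steps.

This step's own sum, 12.2 kcal/mol, misses its barrier at B3LYP-D3(BJ)/def2-TZVP by 1.9 kcal/mol: more than the allowance; with nothing added the two barriers lie 0.2 kcal/mol apart; this step is itself among the 31 steps counted.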